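A: On seeing the structures, the forecaster thought of a hydroxyl group hopping across the ring oxygen. Here is the reactant, `[C-:9]1=[O+:3][CH:1]([OH:4])[N:5]=[CH:2]1`, and here the product, `[c:9]1([OH:4])[o:3][cH:1][n:5][cH:2]1`.

B: Let me read them as drawn. The ring has five atoms. C1 carries the hydroxyl oxygen O4 and sits between O3 and N5. O3 has a formal positive charge and C9, its other neighbour, a formal negative one. In the product O4 stands on C9 and the formal charges are gone.

A: Yes. C1-O4 breaks and C9-O4 forms, in the same step. How did the forecaster get from there to a barrier?

B: The forecaster reasoned that C1 and C9, both attached to O3, should lie close enough for O4 to bridge them. It reasoned that the negative carbon would act as an internal nucleophile, and that the positive oxygen next to C1 would make that carbon electrophilic and weaken its bond to O4. The forecaster argued that the shift should therefore be electronically well prepared.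

A: And against that?

B: The forecaster thought that O4 would have to stretch away from C1 before C9 could engage it, and that the ring would force a bent bridge. It expected these two sides to balance at a middling barrier.

A: What about the geometry of the bridge?

B: The forecaster expected the breaking bond to be stretched beyond an ordinary single bond, and it expected the forming contact to be the longer of the two. The forecaster judged that the bridge would be close to symmetric. It concluded that the transition state should be central.

A: Then to the calculation. What do the reacting atoms look like at the saddle point?

B: They form a ring of four atoms, and the optimised structure has a single imaginary frequency of 477i cm-1. At the start of the path the hydroxyl group is attached with a C1-O4 distance of 1.35 Å at the reactant end of the path.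

A: And once it is on its way?

B: The saddle point shows a C1-O4 distance of 1.86 Å at the transition state. On that bond, the forecast of 1.92 Å for C1-O4 came out 0.06 Å too long, which counts as a hit.

A: Now the new contact.

B: The computed geometry has a C9-O4 distance of 1.69 Å. The forecast of 2.05 Å for C9-O4 came out 0.36 Å too long. For reference, the finished bond shows a C9-O4 distance of 1.33 Å at the product end of the path.

A: So which of the two is the longer at the saddle point?

B: C1-O4 at the transition state, 1.86 Å, is longer than C9-O4, 1.69 Å. The forecaster's guess that the forming contact would be the longer of the two does not hold.

A: Which of them moves in the imaginary mode?

B: C1-O4 makes up 81% of the stretching of the two forming and breaking bonds in the imaginary mode, and C9-O4 makes up 19% of the stretching of the two forming and breaking bonds in the imaginary mode.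

A: Lengths are one gauge. How far have the bonds come electronically?

B: A word on definitions: the bond orders are of Wiberg's kind, in the IAO basis and the charges are IAO charges, at B3LYP-D3(BJ)/def2-SVP. With these, the bridge carries a C9-O4 bond order of 0.73 at the transition state and a C1-O4 bond order of 0.46.

A: As a share of the whole change?

B: C9-O4 stands at 66% of its change in bond order, and C1-O4 stands at 59% of its change in bond order. For the pair, the two forming and breaking bonds have made 62% of their change in bond order on average.

A: Where does that put the saddle point on the path?

B: The blind forecast that the transition state would be central does not hold: the transition state is late. Also, along the path the bonds change in one stage.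

A: Does O4 take charge with it as it crosses?

B: The calculation finds -0.46 e on O4 at the reactant end of the path and -0.46 e on O4 at the transition state.

A: That leaves the energies. What convention applies?

B: This one: what follows is electronic energy at ωB97M-V/def2-TZVP on geometries from B3LYP-D3(BJ)/def2-SVP in the gas phase wherever nothing else is named, with each barrier counted from the minimum at the reactant end of the path.

A: What separates the two ends?

B: The step comes with a reaction energy in electronic energy between the minima at the two ends of the path at ωB97M-V/def2-TZVP//B3LYP-D3(BJ)/def2-SVP in the gas phase that comes to -54.6 kcal/mol.

A: And how high is the climb?

B: The migration has a barrier of 66.6 kcal/mol in electronic energy above the minimum at the reactant end of the path at ωB97M-V/def2-TZVP//B3LYP-D3(BJ)/def2-SVP in the gas phase. The blind forecast of 25.0 kcal/mol for the barrier in electronic energy above the minimum at the reactant end of the path at ωB97M-V/def2-TZVP//B3LYP-D3(BJ)/def2-SVP in the gas phase came out 41.6 kcal/mol too low.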